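The case is a single rearrangement, `CC(=O)[C:5]1=[N:9][C:3](=O)[O:8]C1>>CC(=O)[C:5]1([N:9]=[C:3]=O)C[O:8]1`, and the drawn structures already fix a good deal of it. The reactant `CC(=O)[C:5]1=[N:9][C:3](=O)[O:8]C1` holds a ring of five atoms. In that ring C5 is doubly bonded to N9 and carries an acetyl group outside the ring; N9 is joined to the carbonyl carbon C3; C3 is joined to the ring oxygen O8; and O8 is linked back to C5 through a methylene group. The product `CC(=O)[C:5]1([N:9]=[C:3]=O)C[O:8]1` keeps the acetyl group on C5 and the methylene group between C5 and O8, yet the ring now has three atoms, and an isocyanate group hangs from C5 through N9.

Reading one drawing against the other gives the list of changes. C5-O8 forms, which closes the epoxide. C3-O8 breaks, which opens the old ring. C5-N9 drops to a single bond, and C3-N9 rises to a double bond. The reacting atoms C5, N9, C3 and O8 make up a ring of four atoms at the transition state.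

Three questions remain open. Where do the atoms stand at the two ends of the stretch in which the bonds change? Where in that stretch does the transition state lie? How high is the barrier?

Two conventions are needed for what comes next. Throughout, bond orders are Wiberg bond orders in the IAO basis. For the energies, the level is B3LYP-D3(BJ)/def2-SVP in the gas phase and the energies are given in electronic energy, unless something else is named; a barrier is counted from the minimum at the reactant end of the path.

The place to look at the reactant end is O8, which is still held by C3 while C5 lies across the ring: at 1% of the stretch of the path in which the bonds change the electronic energy at B3LYP-D3(BJ)/def2-SVP in the gas phase is 30.9 kcal/mol above the minimum at the reactant end of the path, with C5-O8 at 2.17 Å (bond order 0.02), C3-O8 at 1.49 Å (0.90).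

The next matter is the position of the saddle point. In the calculation the transition state lies at 50% of the stretch of the path in which the bonds change, and judged by how far the bond changes have come, the transition state is central. As to the course of the two bonds at O8, C3-O8 is half changed at 37% of the stretch of the path in which the bonds change, while C5-O8 is half changed at 55% of that stretch. On the form of the profile, the path has a single stage.

The height of the saddle point comes out as a barrier of 64.1 kcal/mol in electronic energy above the minimum at the reactant end of the path at B3LYP-D3(BJ)/def2-SVP in the gas phase. A single-point energy on the same geometry yields a barrier of 67.0 kcal/mol in electronic energy above the minimum at the reactant end of the path at ωB97M-V/def2-TZVP//B3LYP-D3(BJ)/def2-SVP in the gas phase.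

What remains is the product end, where the same two contacts of O8 are the ones to inspect again, now with the isocyanate carbon on one side and the epoxide carbon on the other: at 99% of the stretch of the path in which the bonds change the electronic energy at B3LYP-D3(BJ)/def2-SVP in the gas phase is 40.0 kcal/mol above the minimum at the reactant end of the path, with C5-O8 at 1.53 Å (bond order 0.85), C3-O8 at 2.30 Å (0.05).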